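First thought on seeing `CC(C)/[CH:5]=[S+:4]/[O-:9].c1coc(C[C:1]#[CH:8])n1>>CC(C)[C@H:5]1[S:4][O:9][CH:8]=[C:1]1Cc1ncco1`: C5 carries an isopropyl group and C1 carries the oxazolylmethyl group. The step drawn here, read from left to right, is a 1,3-dipolar cycloaddition of a sulfine (a thiocarbonyl oxide) to an alkyne. Partner A is `CC(C)/[CH:5]=[S+:4]/[O-:9]`, which bears S4, C5 and O9, and partner B is `[CH:8]#[C:1]Cc1ncco1`, which bears C1 and C8. S4 stands between C5 and O9 in partner A, so C5 and O9 are the two ends that meet the alkyne. C8 bears the terminal hydrogen, and C1 bears the methylene that links to the oxazole ring. In the product C5-C1 and O9-C8 are the two new bonds, and they close a ring of five atoms. C5-S4 drops to a single bond, C1-C8 is drawn double, and the oxazole ring is drawn alike on both sides.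

The forecaster reasoned that a contact between two substituted carbons should be the longer and less developed bond at the transition state. The forecaster thought C8 the more accessible and more electrophilic end of the alkyne, and it judged O9 to be the nucleophilic end of partner A. O9-C8 should then be the further advanced bond. The forecaster argued that a finished carbon-oxygen bond would be shorter than a carbon-carbon bond, so O9-C8 should be the shorter distance in absolute terms as well. For the height of the step, the forecaster judged that an alkyne would be a stiff and weakly polarizable partner, and that the oxazole would give it no strong activation. The forecaster expected partner A to be reasonably reactive, but it thought the isopropyl group would work against that. The forecaster reasoned that locking the two partners into a cyclic geometry should still carry an entropic cost from the complex onward. The forecaster pictured both bonds partly made and the alkyne only slightly bent, so the transition state should sit in the central region of the path.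

What does the saddle point look like? The calculation locates it with a single imaginary frequency of 460i cm-1. On the carbon side the optimised structure has C5-C1 measuring 2.29 Å at the transition state. The forecast of 2.30 Å for C5-C1 is 0.01 Å longer than the calculated value and counts as a hit. Across the oxygen side comes O9-C8 measuring 2.08 Å. The forecast of 2.05 Å for O9-C8 is 0.03 Å shorter than the calculated value and counts as a hit. In the product the new ring has C5-C1 measuring 1.52 Å at the product end of the path and O9-C8 measuring 1.35 Å.

How high is the step? Convention for these notes: barriers are counted from the complex of the two partners; unless something else is named they are given in free energy (low modes after Grimme, 1 atm), in the gas phase, at ωB97M-V/def2-TZVP//B3LYP-D3(BJ)/def2-SVP. Bending the two partners into their saddle-point shapes has a price, and the contact between them pays some of it back. The electronic distortion energy of partner A at B3LYP-D3(BJ)/def2-SVP in the gas phase, 12.0 kcal/mol, and that of partner B, 11.7 kcal/mol, are about the same. For the contact, the calculation has an electronic interaction energy of -14.0 kcal/mol between the two distorted partners at the transition state at B3LYP-D3(BJ)/def2-SVP in the gas phase. On the geometries optimised at B3LYP-D3(BJ)/def2-SVP, the saddle point's and those of the minima on both sides, the barrier in free energy (low modes after Grimme, 1 atm) above the complex of the two partners in the gas phase comes to 21.7 kcal/mol at B3LYP-D3(BJ)/def2-SVP, 25.6 kcal/mol at B3LYP/6-31G(d), 22.6 kcal/mol at M06-2X/6-31G(d), 28.6 kcal/mol at M06-2X/def2-TZVP and 28.9 kcal/mol at ωB97M-V/def2-TZVP. The blind forecast of 25.0 kcal/mol for the barrier in free energy (low modes after Grimme, 1 atm) above the complex of the two partners at ωB97M-V/def2-TZVP//B3LYP-D3(BJ)/def2-SVP in the gas phase lies 3.9 kcal/mol under the calculated value. Over the whole step the calculation has a reaction energy of -42.8 kcal/mol in free energy (low modes after Grimme, 1 atm) between the minima at the two ends of the path at ωB97M-V/def2-TZVP//B3LYP-D3(BJ)/def2-SVP in the gas phase.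

Last, the bonds themselves. Charges are IAO charges and bond orders are Wiberg bond orders in the IAO basis, at B3LYP-D3(BJ)/def2-SVP. How far have the forming bonds come? In the saddle-point structure the calculation has a bond order of 0.32 for C5-C1 at the transition state and a bond order of 0.33 for O9-C8. The bonds of the old framework show a bond order of 1.35 for C5-S4, a bond order of 2.48 for C1-C8 and a bond order of 1.14 for S4-O9. C5-C1 stands at 32% of its change in bond order, and O9-C8 stands at 29% of its change in bond order. C5-C1 and O9-C8 are about equally far along at the transition state, with a synchronicity of 0.95 at the transition state. Along the path the bonds change in one stage. The two forming bonds have made 31% of their change in bond order on average at the transition state. The blind forecast that the transition state would be central does not hold: the transition state is early.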